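`CO[C:6]1=[C:2](C=O)[C@H:8]2CC[C@@H:4]1[C:5]2=[O:3]>>CO[C:6]1=[CH:4]CC[CH:8]=[C:2]1C=O.[C-:5]#[O+:3]`

`CO[C:6]1=[C:2](C(C)=O)[C@@H:8]2CC[C@H:4]1[C:5]2=[O:3]>>CO[C:6]1=[CH:4]CC[CH:8]=[C:2]1C(C)=O.[C-:5]#[O+:3]`

The two reactions shown share their class: either one, taken from left to right as drawn, is a cheletropic loss of carbon monoxide from a cyclic ketone to a diene.

The single change between the two structures is the group on C2: a formyl group in the formyl member, an acetyl group in the acetyl member. On the left-hand side of each reaction stands a bicyclic ketone: a six-membered ring whose atoms C8 and C4 are bridged by the carbonyl carbon C5, with a methoxy group on C6. On the right-hand side stand two molecules: a six-membered ring with two carbon-carbon double bonds, and carbon monoxide, made up of C5 and O3. In both members, C8-C5 and C4-C5 break. The right-hand side has a double bond at C8-C2 and another at C6-C4, where the left-hand side has single bonds. C2-C6 is a double bond on the left-hand side and a single bond on the right-hand side. C5-O3 is a double bond in the ketone and a triple bond in carbon monoxide. The changed group sits on C2 on both sides. C2 is itself an atom whose bonds change, and it is bonded to C8, an atom of a bond that breaks. On the right-hand side, C2 is an inner atom of the diene C8, C2, C6, C4.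

The four reaction energies are electronic energies, computed at B3LYP-D3(BJ)/def2-SVP; right-hand side less left-hand side, taken between the separate, relaxed molecules of the two sides: that is either member's reaction energy; which member has the lower, that is the more negative, reaction energy is said only for differences above 1.0 kcal/mol; in the solvent model no structure is relaxed again: reactants and products stand as optimised in the gas phase.

In the gas phase, 12.8 kcal/mol is computed as the reaction energy of the formyl member, 13.7 kcal/mol as that of the acetyl member: a difference of 0.9 kcal/mol, too close to call.

Taken in a conductor-like polarizable continuum model of acetonitrile, the reaction energy is 13.9 kcal/mol in the formyl member's case and 17.6 kcal/mol in the acetyl member's; the formyl member's reaction energy is the lower of the two, by 3.7 kcal/mol.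

The difference, the acetyl member's reaction energy less the formyl member's, is what a formal exchange would cost or give: the acetyl member's reaction forwards together with the formyl member's backwards.

Between the gas phase and the conductor-like model of acetonitrile the shifts in reaction energy are +1.1 kcal/mol for the formyl member, +3.9 kcal/mol for the acetyl member; the difference reads +0.9 kcal/mol in the gas phase and +3.7 kcal/mol in the conductor-like model of acetonitrile and so changes by 2.8 kcal/mol.

Within the class (320 counted pairs from 264 reactions), 0.4 kcal/mol is the median size of a difference's change, 2.3 kcal/mol that of a reaction energy's shift; in eight pairs out of ten the change is 0.9 kcal/mol or less; a lower member is named in the gas phase in 192 pairs; in the conductor-like model of acetonitrile that member stays lower in 175, gives way in none, and the call is too close in 17; this pair was itself counted.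

If the pair is a new one of this class, take the difference as it stands in the gas phase and use that value in the conductor-like model of acetonitrile: eight pairs out of ten stay within 0.9 kcal/mol; the lower member stays the lower in 175 of 192 pairs that can be ranked; the 0.4 kcal/mol of a difference compares with 2.3 kcal/mol for a reaction energy on its own: at least double; agreement between the two settings is counted; the accuracy of the continuum model is a separate matter.

This pair's own difference changes by 2.8 kcal/mol between the two settings, outside the rule's 0.9 kcal/mol; the call is too close in the gas phase; in the conductor-like model of acetonitrile the lower reaction energy belongs to the formyl member.

How often such an estimate holds was counted on some computed cases of the class; for further cases it may hold less often.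

With the geometries unchanged, a better level, ωB97M-V/def2-TZVP, gives gas-phase reaction energies of +7.5 kcal/mol for the formyl member and +9.7 kcal/mol for the acetyl member. By those values the formyl member has the lower reaction energy.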